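The step is drawn as `CC(C)[C:8]1=[CH:1][S:4][C@H:5]1C>>CC(C)/[C:8]([CH:1]=[S:4])=[CH:5]\C`. The step drawn here, read from left to right, is a four-electron ring opening of a 2H-thiete. The one bond that has to break is S4-C5, and no bond forms between atoms that were apart. C8-C5 rises to a double bond, S4-C1 rises to a double bond, and C1-C8 drops to a single bond. The reactant is a four-membered ring of one sulfur and three carbon atoms; the product is an open-chain thioaldehyde whose thiocarbonyl carbon, C1, is attached to the alkene carbon C8. C8 carries an isopropyl group and C1 a single hydrogen. C5, the one stereocentre of the reactant, bears a hydrogen and a methyl group. The product is drawn with that methyl group cis to the isopropyl group across C8-C5. The level is B3LYP-D3(BJ)/def2-SVP throughout, and the kind of energy is electronic; a barrier is counted from the reactant at its lowest located minimum; a solvent model enters by single points alone, on the geometries optimised in the gas phase. The barrier of this step is 22.6 kcal/mol in the gas phase, 21.7 kcal/mol in a conductor-like polarizable continuum model of toluene: the change of medium shifts the barrier by -0.9 kcal/mol. Across the 106 steps counted in this class, eight of ten shifts lie from -1.1 kcal/mol to -0.1 kcal/mol, around a median of -0.6 kcal/mol; this step, itself counted, lies within that span. As for a further step of this class, take 0.6 kcal/mol off its barrier in the gas phase to estimate the one in the conductor-like model of toluene, plus or minus 0.5 kcal/mol (so far does the span reach from its median); the margin is as wide as the shift scatters in the class and says nothing of a model's accuracy; the margin of this class is larger than half of its median shift (0.5 kcal/mol against 0.6 kcal/mol): in eight of ten counted steps the barrier shifts the same way, by -1.1 kcal/mol at one end and -0.1 kcal/mol at the other, so the class gives the direction and not the size. With this step's own numbers the rule reads 22.6 kcal/mol less 0.6 kcal/mol, or 22.0 kcal/mol, and the calculation in the conductor-like model of toluene has 21.7 kcal/mol; the gap, 0.3 kcal/mol, lies inside the margin; had nothing been taken off, 0.9 kcal/mol would lie between the two.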